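The two partners are `Fc1ccccc1[C:6]#[N+:3][S-:5]` and `CS[CH:9]=[CH2:8]`. In the sulfur-ended chain, C6 carries a phenyl ring with a fluorine on the ring carbon next to the point of attachment. C6 is joined by a triple bond to N3, which bears a formal plus charge, and N3 is joined to S5, which bears a formal minus charge. In the vinyl partner, C9 carries a methylthio group and one hydrogen, C8 is the methylene end, and a double bond joins the two.

Which end of the chain meets which end of the vinyl group? The reaction as drawn is `Fc1ccccc1[C:6]#[N+:3][S-:5].CS[CH:9]=[CH2:8]>>CS[C@@H:9]1[C:6](c2ccccc2F)=[N:3][S:5][CH2:8]1`. C6 becomes bonded to C9, the carbon with the methylthio group, and S5 becomes bonded to C8, the methylene end.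

What structure does this pairing draw? C6-C9 forms and S5-C8 forms, so the chain and the vinyl carbons close into a five-membered ring. Going round it, the atoms are C6, N3, S5, C8 and C9. The two substituted carbons, C6 and C9, are neighbours in the ring, and the fluorophenyl ring and the methylthio group stay where they were. C9 is a stereocentre as drawn.

What becomes of the multiple bonds and the formal charges? C9-C8 drops to a single bond. C6-N3 is drawn triple in the reactant and double in the product. Both formal charges are gone from the product as drawn.

How high is the barrier to this ring closure?

No structure was relaxed in a solvent: each number there rests on single points at the gas-phase geometries and is set against the gas phase; energies are electronic, at B3LYP-D3(BJ)/def2-SVP, the barrier counted from the complex of the two partners; 0.5 kcal/mol or less counts as about the same. The calculation gives the step a barrier of 15.7 kcal/mol in the gas phase.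

The conductor-like model raises the barrier by 1.1 kcal/mol in acetonitrile and raises it by 0.6 kcal/mol in toluene. SMD raises the barrier by 1.1 kcal/mol in acetonitrile and raises it by 0.8 kcal/mol in toluene. For each solvent the two continuum models, the conductor-like one and SMD, give barriers within 0.5 kcal/mol of each other.

The charges are IAO charges. The labelled atoms are, as drawn, C6 with its fluorophenyl ring, N3 and S5 of the chain, and C9 and C8 of the vinyl group; at them C6-C9 and S5-C8 form, C9-C8 drops to a single bond, and C6-N3 goes from a triple to a double bond. Signs aside, the labelled atoms bear about as much charge at the transition state as at the reactant end of the path. Take 100 steps computed alike whose labelled atoms bear about as much charge, signs aside, at the transition state: acetonitrile in the conductor-like model lowers the barrier in 48 of them, leaves it about the same in 35 and raises it in 17; this step is among the 17 with the higher barrier; in SMD acetonitrile raises this step's barrier.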